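Look at the two partners as drawn. `C/[N:3]=[N+:1](\C)[N-:6]C(=O)C(F)(F)F` is a chain of three nitrogens: N3 at one end carries a methyl and is double-bonded to N1, the middle nitrogen N1 has a methyl and the formal plus charge, and N6 at the other end has the formal minus charge and a trifluoroacetyl group. `C[C:5]#[C:4]C(F)(F)F` is an alkyne with a methyl on C5 and a trifluoromethyl group on C4. The two ends of the chain have to bond to the two alkyne carbons, and there are two ways of doing that.

Path 1 forms N3-C5 and N6-C4 and leads to `C[C:5]1=[C:4](C(F)(F)F)[N:6](C(=O)C(F)(F)F)[N:1](C)[N:3]1C`. Path 2 forms N3-C4 and N6-C5 and leads to `C[C:5]1=[C:4](C(F)(F)F)[N:3](C)[N:1](C)[N:6]1C(=O)C(F)(F)F`. In both, N3-N1 drops to a single bond, the C4-C5 triple bond drops to a double bond and a five-membered ring with three nitrogens and two carbons closes. The ring from path 1 has the trifluoroacetyl group on N6 right beside the trifluoromethyl group on C4. The ring from path 2 has the trifluoroacetyl group on N6 beside the methyl on C5, and the trifluoromethyl group on C4 beside the methyl on N3.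

The forecaster reasoned that the trifluoromethyl group would polarize the triple bond and make C5 the electrophilic carbon, with negative character landing on C4 next to that group. The forecaster thought that N6 would still carry the nucleophilic character of the chain despite its acyl group. It reasoned that this would pair N6 with C5 and N3 with C4, the pairing of path 2. The forecaster argued that path 1 would add repulsion between the two large fluorine-rich groups, and that path 2 would relieve it. The forecaster reasoned that the polarization alone would give a limited preference, and that the added repulsion would open up the gap. The forecaster expected that path 2 would have the lower barrier, and it guessed a figure for the gap between the two.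

Barriers are counted from the separated molecules; unless something else is named they are given in electronic energy, in the gas phase, at ωB97M-V/def2-TZVP//B3LYP-D3(BJ)/def2-SVP. On the order of the two barriers, the blind forecast that path 2 would have the lower barrier holds: the barrier in electronic energy above the separated molecules at ωB97M-V/def2-TZVP//B3LYP-D3(BJ)/def2-SVP in the gas phase on path 1, 13.0 kcal/mol, is higher than that on path 2, 9.0 kcal/mol. The blind forecast of 2.5 kcal/mol for the gap by which path 2 would lie below the other, both barriers taken in electronic energy above the separated molecules at ωB97M-V/def2-TZVP//B3LYP-D3(BJ)/def2-SVP in the gas phase, came out 1.5 kcal/mol too small, which counts as a hit. Path 2 is favoured over path 1, of the paths computed, and the barrier in electronic energy above the separated molecules at ωB97M-V/def2-TZVP//B3LYP-D3(BJ)/def2-SVP in the gas phase of path 1 lies 4.0 kcal/mol above that of path 2.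

What do the two transition states look like? In each, the reacting atoms form a ring of five atoms: N3, N1, N6 and the two alkyne carbons. The bond orders are of Wiberg's kind, in the IAO basis and the charges are IAO charges, at B3LYP-D3(BJ)/def2-SVP. The transition state is early in both paths. The two paths are about the same in the mean share of their change in bond order that the two forming bonds have made and the synchronicity, all at the transition state. For path 2 the two new bonds can be compared directly: at the transition state of path 2, N3-C4 and N6-C5 are about equally far along.

The charges on the atoms that meet are where the two paths can be set apart. For N6, C4 and C5 the calculation has a charge of -0.24 e on N6 at the transition state of path 1, a charge of -0.11 e on C4 and a charge of 0.02 e on C5. In path 2 those atoms carry a charge of -0.26 e on N6 at the transition state of path 2, a charge of -0.15 e on C4 and a charge of 0.06 e on C5. At N3 the two paths can be read side by side: the charge on N3 at the transition state of path 2, -0.17 e, is more positive than that at the transition state of path 1, -0.21 e.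

Now the two ring products. The reaction energy in electronic energy between the separate, relaxed molecules of the two sides at ωB97M-V/def2-TZVP//B3LYP-D3(BJ)/def2-SVP in the gas phase on path 1, -62.0 kcal/mol, is lower than that on path 2, -58.4 kcal/mol. One more comparison concerns the method itself. The barrier in electronic energy above the separated molecules at B3LYP-D3(BJ)/def2-SVP in the gas phase on path 1, 7.0 kcal/mol, is higher than that on path 2, 2.1 kcal/mol.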